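The question is how high the barrier of this step is and what that number depends on. In the reaction `CC(=O)[CH:6]=[N+:9]=[N-:8].c1cc(C[C:1]#[CH:3])co1>>CC(=O)[C@@H:6]1[N:9]=[N:8][C:1](Cc2ccoc2)=[CH:3]1`, C6 carries an acetyl group and one hydrogen and is joined to N9, which is joined to the terminal N8. C3 is the terminal alkyne carbon with its hydrogen, and its neighbour C1 carries a methylene group leading to a furan ring. Two bonds form, C6-C3 and N8-C1, so a ring of five atoms closes. In the same step C6-N9 drops to a single bond and C1-C3 drops from a triple to a double bond.

As drawn, from left to right, this step is a 1,3-dipolar cycloaddition of a diazo compound to an alkyne.

From these structures the forecaster reasoned that the acetyl group would pull electron density from the dipole. It expected the carbonyl to lower the barrier somewhat. The forecaster judged the alkyne to be nearly unactivated. The forecaster thought the ketone would stabilize the dipole by conjugation. It expected no strong electronic bias in the barrier. The forecaster reasoned that two pi bonds would be exchanged for two sigma bonds, and it expected a gain in energy from that exchange. It expected the lost conjugation between the ketone and C6 to temper the gain.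

The answer needs a convention before it needs a number. Unless something else is named, an energy here is an electronic energy at ωB97M-V/def2-TZVP on geometries from B3LYP-D3(BJ)/def2-SVP in the gas phase and a barrier is counted from the separated molecules. On that footing the calculation finds a barrier that comes to 17.0 kcal/mol above the separated molecules, in electronic energy at ωB97M-V/def2-TZVP//B3LYP-D3(BJ)/def2-SVP in the gas phase. Concerning the barrier height, the blind forecast of 18.0 kcal/mol for the barrier in electronic energy above the separated molecules at ωB97M-V/def2-TZVP//B3LYP-D3(BJ)/def2-SVP in the gas phase turned out 1.0 kcal/mol too high, which counts as a hit.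

The same saddle point can now be followed through the kinds of energy. One step on from the bare number stands a barrier that comes to 18.1 kcal/mol above the separated molecules, in electronic energy with zero-point energy at ωB97M-V/def2-TZVP//B3LYP-D3(BJ)/def2-SVP in the gas phase. Enthalpy comes next, with a barrier that comes to 17.6 kcal/mol above the separated molecules, in enthalpy at ωB97M-V/def2-TZVP//B3LYP-D3(BJ)/def2-SVP in the gas phase. Going from electronic energy to free energy (harmonic, 1 atm) at B3LYP-D3(BJ)/def2-SVP in the gas phase raises the barrier, counted from the separated molecules, by 13.8 kcal/mol. The barrier itself then stands as a barrier that comes to 30.8 kcal/mol above the separated molecules, in free energy (harmonic, 1 atm) at ωB97M-V/def2-TZVP//B3LYP-D3(BJ)/def2-SVP in the gas phase. Another treatment of the low modes yields a barrier that comes to 31.8 kcal/mol above the separated molecules, in free energy (low modes after Grimme, 1 atm) at ωB97M-V/def2-TZVP//B3LYP-D3(BJ)/def2-SVP in the gas phase.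

One choice remains, the standard state. The standard state of a free energy for dissolved species is a reference concentration of each species, given as a molar concentration and not as a pressure. On that molar footing the harmonic treatment yields a barrier that comes to 28.9 kcal/mol above the separated molecules, in free energy (harmonic, 1 M) at ωB97M-V/def2-TZVP//B3LYP-D3(BJ)/def2-SVP in the gas phase. The low-mode treatment arrives at a barrier that comes to 29.9 kcal/mol above the separated molecules, in free energy (low modes after Grimme, 1 M) at ωB97M-V/def2-TZVP//B3LYP-D3(BJ)/def2-SVP in the gas phase.

That leaves the place where the step leads. The path ends in a -44.2 kcal/mol reaction energy between the minima at the two ends of the path, in electronic energy at ωB97M-V/def2-TZVP//B3LYP-D3(BJ)/def2-SVP in the gas phase. The geometry level yields a -39.9 kcal/mol reaction energy between the minima at the two ends of the path, in electronic energy at B3LYP-D3(BJ)/def2-SVP in the gas phase. Counting the two sides apart leaves a -51.3 kcal/mol reaction energy between the separate, relaxed molecules of the two sides, in electronic energy at ωB97M-V/def2-TZVP//B3LYP-D3(BJ)/def2-SVP in the gas phase. The blind forecast of -42.0 kcal/mol for the reaction energy in electronic energy between the separate, relaxed molecules of the two sides at ωB97M-V/def2-TZVP//B3LYP-D3(BJ)/def2-SVP in the gas phase turned out 9.3 kcal/mol too high.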